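Let us begin with what is on the board, `COC(=O)C[C@@:4]1(C)[CH2:7][C:8](=O)[O:2]1`. The ring of the reactant has four members. C4 carries a methyl group and a methylene that leads on to the methyl ester group. C7 is the ring methylene, and it stands between C4 and C8. C8 carries the carbonyl oxygen and is joined to the ring oxygen O2, which closes the ring back to C4.

One molecule goes in and two come out: `[CH2:7]=[C:4](C)CC(=O)OC` and `O=[C:8]=[O:2]`. We can read the bond changes straight off the drawing. C7-C8 breaks and C4-O2 breaks. C7-C4 rises to a double bond, and O2-C8 rises to a double bond in carbon dioxide.

What should we make of this from the structures alone? The forecaster pictured a retro cycloaddition of a single molecule. It reasoned that the molecule would pass through a single transition state, so the path should run in one stage. The forecaster reasoned that the great stability of carbon dioxide would make the step strongly downhill. The forecaster thought that two sigma bonds would be costly to break, but it reasoned that the pericyclic character should ease the climb. It expected the methyl group and the ester-bearing methylene on C4 to lower the barrier, since they should stabilize the positive character developing there. The negative character on O2 was thought to spread into the carbonyl at C8.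

The forecaster judged C4-O2 to be the weaker and more polar of the two breaking bonds. It expected that bond to change first, with the tertiary centre at C4 supporting the stretch. C7-C8 should lag, breaking as the carboxylate-like fragment collapsed into carbon dioxide. The forecaster expected a central transition state, with both bonds only partly broken and the alkene only partly formed.

Now we take up the calculation and walk the path from the reactant end to the product end. Two conventions go on the board with it. Unless something else is named, an energy here is an electronic energy at B3LYP-D3(BJ)/def2-SVP in the gas phase, and a barrier is counted from the minimum at the reactant end of the path. By bond order is meant the Wiberg bond order in the IAO basis, by charge the IAO charge.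

On the way up we keep our eyes on the two ring bonds, C7-C8 and C4-O2. At 23% of the stretch of the path in which the bonds change the electronic energy at B3LYP-D3(BJ)/def2-SVP in the gas phase is 20.5 kcal/mol above the minimum at the reactant end of the path, with C7-C8 at 1.54 Å (bond order 0.90), C4-O2 at 1.92 Å (0.60).

Where on this stretch is the saddle point? The transition state comes at 53% of the stretch of the path in which the bonds change. How high is it? The calculation arrives at a barrier in electronic energy above the minimum at the reactant end of the path at B3LYP-D3(BJ)/def2-SVP in the gas phase that comes to 32.1 kcal/mol. Beside it stands a barrier in electronic energy above the minimum at the reactant end of the path at ωB97M-V/def2-TZVP//B3LYP-D3(BJ)/def2-SVP in the gas phase that comes to 37.8 kcal/mol. The blind forecast of 36.0 kcal/mol for the barrier in electronic energy above the minimum at the reactant end of the path at B3LYP-D3(BJ)/def2-SVP in the gas phase lies 3.9 kcal/mol over the calculated value. For the place of the saddle point on the path, the blind forecast that the transition state would be central holds: judged by how far the bond changes have come, the transition state is central.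

Beyond the saddle point we look at the same two ring bonds again, on the way down to the two products. At 75% of the stretch of the path in which the bonds change the electronic energy at B3LYP-D3(BJ)/def2-SVP in the gas phase is 22.5 kcal/mol above the minimum at the reactant end of the path, with C7-C8 at 1.97 Å (bond order 0.29), C4-O2 at 2.36 Å (0.03).

Do the two ring bonds change together or one after the other? We mark on the board where each one stands at the midpoint of its own change. C4-O2 reaches half of its change at 36% of the stretch of the path in which the bonds change, and C7-C8 reaches half of its change at 62% of that stretch. As to the sequence, the blind forecast that C4-O2 would change before C7-C8 along the path holds: along the path C7-C8 lags behind C4-O2.

One thing remains for us, the form of the whole path from end to end. The forecast that the path would run in one stage holds: the path runs in one stage.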